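`CS[C:8](=[S:4])[O:2][c:6]1cccc(-c2ccoc2)c1`

On the starting material, C8 carries three groups: a methylsulfanyl group, S4 as a doubly bound sulfur, and O2 as a singly bound oxygen. O2 is also bonded to C6, a carbon of a benzene ring, and that ring bears a furan ring as a substituent meta to C6. The step as drawn is `CS[C:8](=[S:4])[O:2][c:6]1cccc(-c2ccoc2)c1>>CS[C:8]([S:4][c:6]1cccc(-c2ccoc2)c1)=[O:2]`. The step drawn here, read from left to right, is a 1,3 shift of an aryl group from oxygen to sulfur in O-aryl thiono compounds. Comparing the two sides, C6-S4 forms and C6-O2 breaks, while O2-C8 rises to a double bond and C8-S4 drops to a single bond, in the same step. The methylsulfanyl group stays on C8, and the furan ring is untouched.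

The saddle point and the minima on both sides were optimised at B3LYP-D3(BJ)/def2-SVP in the gas phase; each further level named below is a single point on those geometries. How high is the barrier for this step? What does each further level give for the same structures? And how far does each value lie from the one at the geometry's own level?

What follows is electronic energy at B3LYP-D3(BJ)/def2-SVP in the gas phase, with each barrier counted from the reactant at its lowest located minimum, wherever nothing else is named. The calculation finds a barrier of 40.4 kcal/mol above the reactant at its lowest located minimum, in electronic energy at B3LYP-D3(BJ)/def2-SVP in the gas phase. Single points on the optimised structures begin with a barrier of 39.8 kcal/mol above the reactant at its lowest located minimum, in electronic energy at B3LYP/6-31G(d)//B3LYP-D3(BJ)/def2-SVP in the gas phase. Next on the same structures comes a barrier of 45.5 kcal/mol above the reactant at its lowest located minimum, in electronic energy at M06-2X/6-31G(d)//B3LYP-D3(BJ)/def2-SVP in the gas phase. The same functional with another basis set gives a barrier of 44.3 kcal/mol above the reactant at its lowest located minimum, in electronic energy at M06-2X/def2-TZVP//B3LYP-D3(BJ)/def2-SVP in the gas phase. Two further functionals remain, each with its own basis set. The first gives a barrier of 41.8 kcal/mol above the reactant at its lowest located minimum, in electronic energy at ωB97M-V/def2-TZVP//B3LYP-D3(BJ)/def2-SVP in the gas phase. The second gives a barrier of 42.0 kcal/mol above the reactant at its lowest located minimum, in electronic energy at ωB97X-D/6-311+G(d,p)//B3LYP-D3(BJ)/def2-SVP in the gas phase.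

The other end of the path is the product, `CS[C:8](=[O:2])[S:4][c:6]1cccc(-c2ccoc2)c1`, in which O2 is a carbonyl oxygen on C8 and S4 links C8 to C6. Where does it stand relative to the reactant? The geometry's own level yields a reaction energy that comes to -13.6 kcal/mol between the reactant and the product, each at its lowest located minimum, in electronic energy at B3LYP-D3(BJ)/def2-SVP in the gas phase. The first single point brings a reaction energy that comes to -13.1 kcal/mol between the reactant and the product, each at its lowest located minimum, in electronic energy at B3LYP/6-31G(d)//B3LYP-D3(BJ)/def2-SVP in the gas phase. Next comes a reaction energy that comes to -11.8 kcal/mol between the reactant and the product, each at its lowest located minimum, in electronic energy at M06-2X/6-31G(d)//B3LYP-D3(BJ)/def2-SVP in the gas phase. The same functional with the other basis set yields a reaction energy that comes to -13.8 kcal/mol between the reactant and the product, each at its lowest located minimum, in electronic energy at M06-2X/def2-TZVP//B3LYP-D3(BJ)/def2-SVP in the gas phase. Then comes a reaction energy that comes to -15.0 kcal/mol between the reactant and the product, each at its lowest located minimum, in electronic energy at ωB97M-V/def2-TZVP//B3LYP-D3(BJ)/def2-SVP in the gas phase. The last of the series is a reaction energy that comes to -15.3 kcal/mol between the reactant and the product, each at its lowest located minimum, in electronic energy at ωB97X-D/6-311+G(d,p)//B3LYP-D3(BJ)/def2-SVP in the gas phase.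

Now the barriers again, each set against the geometry's own level, in the same order of levels. To begin, in electronic energy in the gas phase, the change from B3LYP-D3(BJ)/def2-SVP to B3LYP/6-31G(d)//B3LYP-D3(BJ)/def2-SVP moves the barrier, counted from the reactant at its lowest located minimum, by 0.6 kcal/mol: the two values count as about the same. Next, in electronic energy in the gas phase, the change from B3LYP-D3(BJ)/def2-SVP to M06-2X/6-31G(d)//B3LYP-D3(BJ)/def2-SVP raises the barrier, counted from the reactant at its lowest located minimum, by 5.1 kcal/mol. With the other basis set, in electronic energy in the gas phase, the change from B3LYP-D3(BJ)/def2-SVP to M06-2X/def2-TZVP//B3LYP-D3(BJ)/def2-SVP raises the barrier, counted from the reactant at its lowest located minimum, by 3.9 kcal/mol. For the remaining pair, in electronic energy in the gas phase, the change from B3LYP-D3(BJ)/def2-SVP to ωB97M-V/def2-TZVP//B3LYP-D3(BJ)/def2-SVP raises the barrier, counted from the reactant at its lowest located minimum, by 1.4 kcal/mol. Last, in electronic energy in the gas phase, the change from B3LYP-D3(BJ)/def2-SVP to ωB97X-D/6-311+G(d,p)//B3LYP-D3(BJ)/def2-SVP raises the barrier, counted from the reactant at its lowest located minimum, by 1.6 kcal/mol.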